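The bonds to be made and broken carry the atom labels of the reaction `C[C:9](=O)[C:3](O)(O)[NH2:5]>>O[C:3](O)=[NH:5].C[CH:9]=O`. The class of this step gathers steps that start from one molecule, drawn from two public data sets and recomputed at one level, in each of which, as here, a carbon-hydrogen bond forms, a carbon-carbon bond breaks, a hydrogen-nitrogen bond breaks and a carbon-nitrogen single bond becomes a double bond. In the steps of one class the same bonds change and the same ones share an atom; the members have at most 9 non-hydrogen atoms.

The reactant is a single neutral molecule of seven non-hydrogen atoms, built around two directly joined carbons, C9 and C3. C9 is a ketone carbon: it bears a methyl group and a doubly bonded oxygen, and its third neighbour is C3. C3 carries no hydrogen, and its four neighbours are C9, the oxygens of two hydroxyl groups and the nitrogen N5 of an amino group. N5 bears two hydrogens, one of which is H5. The hydrogen H5 is the one that changes partner: N5-H5 breaks and C9-H5 forms. In the same step C3-C9 breaks, which divides the molecule into two, and C3-N5 rises to a double bond. At the saddle point the reacting atoms C9, C3, N5 and H5 form a ring of four atoms. One product is acetaldehyde, in which C9 now bears the former H5 in place of C3. In the other product, C3 has a double bond to N5, and N5 now bears a single hydrogen.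

The two barriers are taken from the minimum at the reactant end of the path; one level serves throughout, B3LYP-D3(BJ)/def2-SVP in the gas phase, for geometries and harmonic frequencies too; in this class one molecule passes through the saddle point. To the electronic barrier is added the change in zero-point energy, the energy that a molecule's vibrations keep even at absolute zero. This step's barrier: 89.2 kcal/mol in electronic energy, 86.1 kcal/mol with zero-point energy; the correction is -3.1 kcal/mol. In the 163 steps counted for this class the median correction is -5.1 kcal/mol, four in five from -6.6 kcal/mol to -3.5 kcal/mol; this step's correction lies over that range. A margin of 1.6 kcal/mol around the electronic barrier less 5.1 kcal/mol took in at least four in five of these steps: keep it for a further step. Applied here the rule yields 84.1 kcal/mol, the calculation 86.1 kcal/mol; that leaves 2.0 kcal/mol, which is outside the margin.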